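The diene `FC(F)(F)/[CH:2]=[CH:5]/[CH:8]=[CH2:7]` has a trifluoromethyl group on C2, one end of its four-carbon chain, while the other end, C7, is a plain methylene end. The inner carbons, C5 and C8, carry one hydrogen each. The dienophile `O=C1NC(=O)[CH:9]=[CH:6]1` is a five-membered imide ring with a hydrogen on its nitrogen. C9 and C6 are the two carbons of its double bond, and each of them sits right next to a carbonyl group. The trifluoromethyl group therefore stands on a reacting atom of the diene, and each reacting atom of the dienophile has a carbonyl carbon as its neighbour.

Written as one equation, the reaction is `FC(F)(F)/[CH:2]=[CH:5]/[CH:8]=[CH2:7].O=C1NC(=O)[CH:9]=[CH:6]1>>O=C1NC(=O)[C@H:9]2[C@@H:2](C(F)(F)F)[CH:5]=[CH:8][CH2:7][C@@H:6]12`. Two bonds form: C7-C6 forms and C2-C9 forms. C7-C8 drops to a single bond, C5-C2 drops to a single bond, C6-C9 drops to a single bond, and C8-C5 rises to a double bond. The ring drawn in the product is six-membered, made of C2, C5, C8, C7, C6 and C9, and it shares one edge with the imide ring. C7 is now a methylene group between C8 and C6. Both carbonyl groups and the hydrogen on nitrogen come through the drawing unchanged.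

Both paths make the same two bonds and go by name: endo and exo. On the endo path the rest of the ring that holds C6 and C9 points towards C8 and C5, and on the exo path it points away from them. The two products are `O=C1NC(=O)[C@@H:6]2[CH2:7][CH:8]=[CH:5][C@H:2](C(F)(F)F)[C@H:9]12` for endo and `O=C1NC(=O)[C@@H:6]2[CH2:7][CH:8]=[CH:5][C@@H:2](C(F)(F)F)[C@H:9]12` for exo, and they differ in the configuration at C2 alone. The question for such a pair is how high each barrier stands, and how far apart the two are.

The forecaster reasoned that the imide ring would be a strong endo partner. The forecaster thought that the carbonyl groups on the endo path would overlap with C5 and C8. It expected the trifluoromethyl group to push back and to add to the endo barrier. The forecaster expected that the endo path would keep the lower barrier, and that the margin would be a reduced one.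

What follows is electronic energy at ωB97M-V/def2-TZVP on geometries from B3LYP-D3(BJ)/def2-SVP in the gas phase, with each barrier counted from the separated molecules, wherever nothing else is named. The blind forecast that the endo path would have the lower barrier holds: the barrier in electronic energy above the separated molecules at ωB97M-V/def2-TZVP//B3LYP-D3(BJ)/def2-SVP in the gas phase on the exo path, 18.4 kcal/mol, is higher than that on the endo path, 14.4 kcal/mol. On the size of the gap, the blind forecast of 1.5 kcal/mol for the gap by which the endo path would lie below the other, both barriers taken in electronic energy above the separated molecules at ωB97M-V/def2-TZVP//B3LYP-D3(BJ)/def2-SVP in the gas phase, came out 2.5 kcal/mol too small.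

Side by side, the endo path is favoured over the exo path, of the paths computed, and the barrier in electronic energy above the separated molecules at ωB97M-V/def2-TZVP//B3LYP-D3(BJ)/def2-SVP in the gas phase of the exo path lies 4.0 kcal/mol above that of the endo path.

The next questions concern the two saddle points themselves. The charges are IAO charges and the bond orders are of Wiberg's kind, in the IAO basis, at B3LYP-D3(BJ)/def2-SVP. Where along the path does each saddle point stand? The transition state is early in both paths. And how do C7-C6 and C2-C9 share the work on the endo path? At the endo transition state, C7-C6 and C2-C9 are about equally far along. Setting the two saddle points beside each other, the two paths are about the same in the mean share of their change in bond order that the two forming bonds have made, the charge on C7, the charge on C2, the charge on C6, the charge on C9 and the synchronicity, all at the transition state.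

The product side comes next, with its two adducts that differ at C2. The reaction energy in electronic energy between the separate, relaxed molecules of the two sides at ωB97M-V/def2-TZVP//B3LYP-D3(BJ)/def2-SVP in the gas phase on the endo path, -46.7 kcal/mol, is higher than that on the exo path, -50.9 kcal/mol. A second pair of barriers belongs beside the first: the barrier in electronic energy above the separated molecules at B3LYP-D3(BJ)/def2-SVP in the gas phase on the exo path, 10.8 kcal/mol, is higher than that on the endo path, 6.8 kcal/mol.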